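The question is how high the barrier of this step stands and on what that number depends. In the reaction `C[N+:8](C)([O-:9])[CH2:4]/[CH:5]=[CH:1]/c1cccc(Cl)c1>>C[N:8](C)[O:9][C@H:1](c1cccc(Cl)c1)[CH:5]=[CH2:4]`, N8 carries two methyl groups, a formal positive charge and the oxygen O9, which has a formal negative charge; C4 is the methylene group on N8, and C1 holds the meta-chlorophenyl ring at the other end of the C1-C5 double bond. As drawn, from left to right, this step is a [2,3]-Meisenheimer rearrangement of an allylic amine oxide. The drawn structures show that C1-O9 forms and C4-N8 breaks, while C5-C4 rises to a double bond and C1-C5 drops to a single bond.

From these structures the forecaster reasoned that O9 would be strongly nucleophilic and that the positive nitrogen would loosen C4-N8. The forecaster expected these two features to keep the barrier in the range of shifts from activated reactants of this kind. The forecaster argued that quenching the dipole of the nitrogen-oxygen unit and forming a carbon-oxygen sigma bond would provide a strong driving force. The forecaster judged that losing the conjugation between alkene and aryl ring would cost energy, and that trading an internal alkene for a terminal vinyl group would cost some too. It concluded that the balance should be a clearly downhill step.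

The level is ωB97M-V/def2-TZVP//B3LYP-D3(BJ)/def2-SVP in the gas phase and the energies are given in electronic energy, unless something else is named; a barrier is counted from the reactant at its lowest located minimum. For the saddle point of this step, the calculation gives a 20.3 kcal/mol barrier in electronic energy above the reactant at its lowest located minimum at ωB97M-V/def2-TZVP//B3LYP-D3(BJ)/def2-SVP in the gas phase. The blind forecast of 22.0 kcal/mol for the barrier in electronic energy above the reactant at its lowest located minimum at ωB97M-V/def2-TZVP//B3LYP-D3(BJ)/def2-SVP in the gas phase lies 1.7 kcal/mol over the calculated value and counts as a hit.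

The count can also start on the path itself, which yields a 20.3 kcal/mol barrier in electronic energy above the minimum at the reactant end of the path at ωB97M-V/def2-TZVP//B3LYP-D3(BJ)/def2-SVP in the gas phase.

The level of theory comes next. With the saddle point and the minima on both sides kept as optimised at B3LYP-D3(BJ)/def2-SVP, the barrier in electronic energy above the reactant at its lowest located minimum in the gas phase comes to 9.3 kcal/mol at B3LYP-D3(BJ)/def2-SVP, 11.1 kcal/mol at B3LYP-D3(BJ)/6-31G(d), 20.6 kcal/mol at M06-2X/6-31G(d) and 20.3 kcal/mol at ωB97M-V/def2-TZVP. Two shifts belong beside these figures. Set against B3LYP-D3(BJ)/def2-SVP, B3LYP-D3(BJ)/6-31G(d)//B3LYP-D3(BJ)/def2-SVP raises the barrier, counted from the reactant at its lowest located minimum, by 1.8 kcal/mol, both in electronic energy in the gas phase. Likewise, set against B3LYP-D3(BJ)/def2-SVP, M06-2X/6-31G(d)//B3LYP-D3(BJ)/def2-SVP raises the barrier, counted from the reactant at its lowest located minimum, by 11.3 kcal/mol, both in electronic energy in the gas phase.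

Where does the step lead? The path ends with a reaction energy in electronic energy between the minima at the two ends of the path at ωB97M-V/def2-TZVP//B3LYP-D3(BJ)/def2-SVP in the gas phase that comes to -11.3 kcal/mol. The separate molecules give a reaction energy in electronic energy between the separate, relaxed molecules of the two sides at ωB97M-V/def2-TZVP//B3LYP-D3(BJ)/def2-SVP in the gas phase that comes to -11.3 kcal/mol. The step also has a reaction energy in electronic energy between the minima at the two ends of the path at B3LYP-D3(BJ)/def2-SVP in the gas phase that comes to -12.5 kcal/mol. The blind forecast of -21.0 kcal/mol for the reaction energy in electronic energy between the separate, relaxed molecules of the two sides at ωB97M-V/def2-TZVP//B3LYP-D3(BJ)/def2-SVP in the gas phase lies 9.7 kcal/mol under the calculated value.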